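In `FC(F)(F)[C:1]([O:4][CH2:2][CH:3]=[CH2:6])=[S:8]>>FC(F)(F)[C:1](=[O:4])[S:8][CH2:6][CH:3]=[CH2:2]`, the carbon C1 carries a trifluoromethyl group, and beside it stand two heteroatoms: the sulfur S8, drawn double to C1, and the oxygen O4, drawn single to C1 and bearing a three-carbon allyl chain. As drawn, from left to right, this step is a [3,3] rearrangement of an O-allylic thiono compound to the S-allylic thiolo compound, drawn as one step. The two molecules are isomers, neutral and open-chain as drawn. On the left stands the thiono compound, its chain running from O4 to C2, then to C3 and out to C6, with the carbon-carbon double bond between C3 and C6. Each of C2 and C6 carries two hydrogens, and C3 carries one. On the right stands the thiolo compound, in which C1 holds O4 as a carbonyl oxygen and S8 as a singly bonded sulfur, and the allyl chain hangs on that sulfur. The new bond on the product side is S8-C6, and O4-C2 is gone. The chain is now attached through C6, and C2 has become its terminal methylene carbon. At the carbon bearing the trifluoromethyl group, C1-O4 rises to a double bond and S8-C1 drops to a single bond. Within the chain, C2-C3 rises to a double bond and C3-C6 drops to a single bond. The two levels differ in how the energy is computed, not in the structures: the geometries are those of B3LYP-D3(BJ)/def2-SVP; reaction energies are differences between the reactant and the product, each at its lowest located minimum; the comparison is of electronic energies in the gas phase. This step's reaction energy is -11.2 kcal/mol at M06-2X/def2-TZVP and -12.7 kcal/mol at ωB97M-V/def2-TZVP: a shift of -1.5 kcal/mol. Among the 344 steps counted for this class, the median shift is -1.4 kcal/mol and eight of ten fall between -1.8 kcal/mol and -1.1 kcal/mol; among those counted, this step lies inside that span. Given a further step of the class, the reaction energy at ωB97M-V/def2-TZVP is estimated as the one at M06-2X/def2-TZVP less 1.4 kcal/mol, with a margin of 0.4 kcal/mol, that span's farthest reach from its median; such a margin covers the move from one level to the other and says nothing of the error left at the second. Worked on this step, -11.2 kcal/mol less 1.4 kcal/mol makes -12.6 kcal/mol; the value computed at ωB97M-V/def2-TZVP is -12.7 kcal/mol, a gap of 0.1 kcal/mol, inside the margin.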